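On seeing `C[N+:8](=[CH2:4])[N-:1]C(=O)C(F)(F)F.c1ccc([C:7]#[CH:6])nc1>>C[N:8]1[CH2:4][C:7](c2ccccn2)=[CH:6][N:1]1C(=O)C(F)(F)F`, the forecaster thought of the trifluoroacetyl group on N1 as the thing to reckon with. The step drawn here, read from left to right, is a 1,3-dipolar cycloaddition of an azomethine imine to an alkyne. Partner A is `[CH2:4]=[N+:8](C)[N-:1]C(=O)C(F)(F)F`, which bears N1, C4 and N8, and partner B is `[CH:6]#[C:7]c1ccccn1`, which bears C6 and C7.

What can be read off the drawing without any calculation? C4 is the methylene carbon on N8, and N1 carries the trifluoroacetyl group. C7 bears the pyridine ring, and C6 is the terminal alkyne carbon. C4-C7 forms and N1-C6 forms, while C4-N8 drops to a single bond and C6-C7 drops from a triple to a double bond. The product holds a five-membered ring.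

Everything beyond that is expectation. The forecaster reasoned that the trifluoroacetyl group would draw charge away from N1 and leave C4 as the electrophilic end of the dipole. It reasoned that C7 should be the nucleophilic end of the alkyne. It expected these two atoms to pair up in the shorter contact at the saddle point, with N1-C6 standing somewhat longer. It reasoned that the lone pair on N1 would be tied up by conjugation with the trifluoroacetyl group. The forecaster concluded that a strongly exothermic ring closure should pass through an early transition state. It also reasoned that the trifluoroacetyl group would dampen the nucleophilicity of the dipole and lift the barrier above the complex.

Three things have to be known now: how far apart the reacting atoms stand, how far the bonds have come, and how high the saddle point lies.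

Start with the distances. The optimised saddle point has C4-C7 measuring 2.16 Å at the transition state: the forecast of 2.20 Å for C4-C7 is 0.04 Å longer than the calculated value and counts as a hit. At the nitrogen end of the ring the structure has N1-C6 measuring 2.35 Å; the forecast of 2.50 Å for N1-C6 is 0.15 Å longer than the calculated value and counts as a hit. What are these distances to be set against? The end of the path supplies C4-C7 measuring 1.51 Å at the product end of the path and N1-C6 measuring 1.40 Å.

Distances alone leave open how much bonding has been exchanged, and for that a measure has to be fixed: charges are IAO charges and bond orders are Wiberg bond orders in the IAO basis, at B3LYP-D3(BJ)/def2-SVP. The new contacts show a bond order of 0.34 for C4-C7 at the transition state and a bond order of 0.23 for N1-C6. The bonds already standing at C4 and C7 show a bond order of 1.40 for C4-N8 and a bond order of 2.45 for C7-C6. Against the whole path, C4-C7 has made 34% of its change in bond order, and N1-C6 has made 20% of its change in bond order. The two forming bonds have made 27% of their change in bond order on average, with a synchronicity of 0.75 at the transition state. The blind forecast that the transition state would be early holds: the saddle point is early.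

That leaves the energy, and its convention has to be stated before any value: unless something else is named, barriers are counted from the complex of the two partners and given in electronic energy, in the gas phase, at ωB97M-V/def2-TZVP//B3LYP-D3(BJ)/def2-SVP. What does the whole step deliver from end to end? The calculation arrives at a reaction energy of -53.2 kcal/mol at ωB97M-V/def2-TZVP//B3LYP-D3(BJ)/def2-SVP in the gas phase, in electronic energy, between the minima at the two ends of the path. How is the climb from the separated molecules made up? The 14.5 kcal/mol of electronic energy to distort partner A, the 10.9 kcal/mol of electronic energy to distort partner B and the electronic interaction energy of -23.1 kcal/mol between them add up to the barrier of 2.3 kcal/mol in electronic energy above the separated molecules at B3LYP-D3(BJ)/def2-SVP in the gas phase.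

The remaining question is the height of the saddle point, and the answer is a barrier of 16.8 kcal/mol at ωB97M-V/def2-TZVP//B3LYP-D3(BJ)/def2-SVP in the gas phase, in electronic energy, above the complex of the two partners. The blind forecast of 14.0 kcal/mol for the barrier in electronic energy above the complex of the two partners at ωB97M-V/def2-TZVP//B3LYP-D3(BJ)/def2-SVP in the gas phase lies 2.8 kcal/mol under the calculated value.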